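`FC(F)[CH2:1][OH:3].C/[N:4]=[CH:2]/c1cc(F)cc(F)c1`

A difluoromethyl group sits on C1 of the alcohol `FC(F)[CH2:1][OH:3]`, and C1 also carries the hydroxyl oxygen O3 and two hydrogens, one of them named H1; the hydroxyl hydrogen is H3. In the imine `C/[N:4]=[CH:2]/c1cc(F)cc(F)c1`, C2 is doubly bonded to N4; C2 also bears one hydrogen and a phenyl ring with fluorine at both meta positions, and N4 bears a methyl group. The product side holds the aldehyde `FC(F)[CH:1]=[O:3]` and the amine `C[NH:4][CH2:2]c1cc(F)cc(F)c1`. As drawn, from left to right, this step is an uncatalysed transfer of two hydrogens from an alcohol to an imine. Two bonds are gone on the product side: H1-C1 and O3-H3 break, and both belong to the alcohol. Two bonds are new: H1-C2 and H3-N4 form, and both belong to the amine. H1 passes from C1 to C2, and H3 passes from O3 to N4. The two hydrogens leave neighbouring atoms of one molecule and arrive on neighbouring atoms of the other. C1-O3 rises to a double bond. C2-N4 drops to a single bond. In the aldehyde, C1 bears one hydrogen beside the difluoromethyl group and the doubly bonded O3, which carries no hydrogen. In the amine, C2 is a methylene carbon between the aryl ring and N4, with H1 as one of its two hydrogens. N4 there has three single bonds, to the methyl group, to C2 and to the former H3. Electronic energies in the gas phase are used throughout; each reaction energy is taken between the separate, relaxed molecules of the two sides; both levels are run on one set of geometries, from B3LYP-D3(BJ)/def2-SVP. For this step the calculation gives a reaction energy of 6.0 kcal/mol at B3LYP-D3(BJ)/def2-SVP and of 5.7 kcal/mol at ωB97M-V/def2-TZVP: a shift of -0.3 kcal/mol. Within the class, over 188 counted steps, the median shift is +1.7 kcal/mol, with eight of ten between +0.2 kcal/mol and +2.8 kcal/mol; this step, one of those counted, lies under that span. For a further step of this class, the estimate of the reaction energy at ωB97M-V/def2-TZVP is the value at B3LYP-D3(BJ)/def2-SVP plus 1.7 kcal/mol; 1.5 kcal/mol is the margin, as far as that span reaches from the median; the margin is on the shift between the two levels alone, not on how accurate either level is; in this class the margin exceeds half of the median shift (1.5 kcal/mol against 1.7 kcal/mol): eight of ten counted steps shift the same way, by anything from +0.2 kcal/mol to +2.8 kcal/mol, so the rule gives the direction rather than the size. Applied to this step, the rule turns 6.0 kcal/mol into 7.7 kcal/mol (plus 1.7 kcal/mol); the value computed at ωB97M-V/def2-TZVP is 5.7 kcal/mol; the difference, 2.0 kcal/mol, is outside the margin; the rule aside, only 0.3 kcal/mol separates the value at B3LYP-D3(BJ)/def2-SVP from the value at ωB97M-V/def2-TZVP: the estimate lies further off than that.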